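The first thing to catch the eye in these structures is a four-membered ring that opens to a chain: `CC(C)(C)O[C@@H:3]1[C:1](=O)[CH:6]=[C:7]1C(F)(F)F>>CC(C)(C)O/[CH:3]=[C:7](\C(F)(F)F)[CH:6]=[C:1]=O`. As drawn, from left to right, this step is an electrocyclic ring opening of a cyclobutenone to a vinylketene.

C1 is the carbonyl carbon of the ring. C3 is the ring carbon that carries the tert-butoxy group and one hydrogen, and it is joined to both C1 and C7. C6 bears one hydrogen and is double-bonded to C7, which carries the trifluoromethyl group. Read from left to right, C1-C3 breaks, C1-C6 rises to a double bond, C7-C3 rises to a double bond and C6-C7 drops to a single bond, all in the same step.

The forecaster reasoned that the tert-butoxy group on C3 would act as a strong donor. Its oxygen lone pair should feed into the p orbital developing on C3 while the bond stretches. The forecaster concluded that this help should lower the barrier noticeably relative to the unsubstituted cyclobutenone. It assumed that the trifluoromethyl group on C7 would do nothing much to the cleavage itself, but that it would accept some of the polarization set up by the donor. The forecaster pictured bond breaking and pi reorganization as roughly synchronous, and it expected a transition state placed centrally along the path. C1-C3 should be stretched well beyond a single bond, yet the separation should stay short of the open product.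

The calculation locates a transition state with a single imaginary frequency of 600i cm-1, and the path has a single stage. For the height of this step, energies are given in electronic energy at B3LYP-D3(BJ)/def2-SVP in the gas phase, unless something else is named, and a barrier is counted from the reactant at its lowest located minimum. The climb comes out as a barrier of 19.4 kcal/mol in electronic energy above the reactant at its lowest located minimum at B3LYP-D3(BJ)/def2-SVP in the gas phase. The blind forecast of 27.0 kcal/mol for the barrier in electronic energy above the reactant at its lowest located minimum at B3LYP-D3(BJ)/def2-SVP in the gas phase was 7.6 kcal/mol too high. The step as a whole comes with a reaction energy of -8.8 kcal/mol in electronic energy between the separate, relaxed molecules of the two sides at B3LYP-D3(BJ)/def2-SVP in the gas phase.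

Next comes the bond that is cut. The optimised structures have C1-C3 at 1.58 Å at the reactant end of the path and C1-C3 at 2.06 Å at the transition state. The forecast of 2.12 Å for C1-C3 was 0.06 Å too long, which counts as a hit.

The electronic description of the two ends of that bond needs a convention: the charges are IAO charges and the bond orders are of Wiberg's kind, in the IAO basis. The carbonyl carbon appears as C1 with a charge of 0.36 e at the reactant end of the path and C1 with a charge of 0.35 e at the transition state. Its ring neighbour across the cut appears as C3 with a charge of 0.05 e at the reactant end of the path and C3 with a charge of 0.01 e at the transition state.

The remaining question is the look of the transition state across all four bonds of the ring. The computed structure carries a bond order of 0.43 for C1-C3 and a bond order of 1.43 for C6-C7. Beside them stand a bond order of 1.31 for C1-C6 and a bond order of 1.24 for C7-C3. C1-C3 has covered 54% of the way to its product bond order. The blind forecast that the transition state would be central holds: the transition state is central.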